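`CC(C)[C:9](=[O:7])[SiH3:4]`

Si4-O7 has to form and Si4-C9 has to break: what do these two changes amount to in `CC(C)[C:9](=[O:7])[SiH3:4]>>CC(C)[C:9][O:7][SiH3:4]`?

As drawn, from left to right, this step is a 1,2-shift of silicon from carbon to oxygen in an acylsilane.

What stands on the left? The molecule `CC(C)[C:9](=[O:7])[SiH3:4]` is an acylsilane. Its C9 is a carbonyl carbon, double-bonded to O7 and single-bonded to Si4, and an isopropyl group sits on it. Si4 bears three hydrogens.

What stands on the right? The molecule `CC(C)[C:9][O:7][SiH3:4]` is a carbene. C9 is the carbene carbon, drawn with two single bonds and with no hydrogen on it. O7 stands between C9 and Si4, and silicon is now attached to oxygen alone among the reacting atoms.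

What becomes of the carbon-oxygen link? C9-O7 drops to a single bond.

How many molecules stand on each side? Each side is one neutral molecule, made of the same atoms.

The level is B3LYP-D3(BJ)/def2-SVP in the gas phase, for geometries and harmonic frequencies too; for both reaction energies the reactant side's energy is taken off the product side's: a difference between the reactant and the product, each at its lowest located minimum; in this class one molecule becomes another. In electronic energy the reaction energy is 35.6 kcal/mol, with zero-point energy 35.0 kcal/mol: this step's correction comes to -0.6 kcal/mol. The correction is a change in zero-point energy, the energy that every vibration keeps even at absolute zero: no molecule is gained or lost here, so the correction reflects stiffer or softer vibrations, not more or fewer of them. Over all 14,077 computed steps in which one molecule becomes another, whatever their class, none larger than 26 non-hydrogen atoms, the corrections have their median at 0.0 kcal/mol; -0.9 kcal/mol to +1.8 kcal/mol holds four in five; a step of an unknown class can go by its electronic reaction energy alone, give or take 1.8 kcal/mol. Narrowed to this class (105 counted steps) the median correction is -0.7 kcal/mol and four in five fall between -0.9 kcal/mol and -0.3 kcal/mol; this step lies inside that range. On a further step of the class the estimate of the reaction energy with zero-point energy is its electronic reaction energy less 0.7 kcal/mol, give or take 0.4 kcal/mol (how far that range reaches from its median); the two margins come from how far the corrections scatter; the error of the level itself is in neither. Here the rule by the count of molecules leaves 35.6 kcal/mol as it stands, and the calculation gives 35.0 kcal/mol: a gap of 0.6 kcal/mol, inside that rule's margin of 1.8 kcal/mol. With the class's median instead, 35.6 kcal/mol less 0.7 kcal/mol makes 34.9 kcal/mol, 0.1 kcal/mol away from the computed 35.0 kcal/mol, inside the class's margin of 0.4 kcal/mol; on this step the class's rule is the closer of the two.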